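`C[C:6](=[O:4])/[CH:5]=[C:8](/C=O)[CH3:7]`

Read the drawing first. C6 carries a methyl group and the carbonyl oxygen O4. C8 carries a formyl group and the methyl carbon C7. C5 bears a single hydrogen and joins the two, with a double bond to C8 and a single bond to C6. Written out, the step is `C[C:6](=[O:4])/[CH:5]=[C:8](/C=O)[CH3:7]>>C/[C:6]([OH:4])=[CH:5]/[C:8](C=O)=[CH2:7]`. H7-C7 breaks and H7-O4 forms. In the same step C7-C8 rises to a double bond and C5-C6 rises to a double bond, while C8-C5 drops to a single bond and C6-O4 drops to a single bond. The formyl group on C8 and the methyl group on C6 stand in the product as they stood in the reactant. As drawn, from left to right, this step is a [1,5] sigmatropic shift of hydrogen from a methyl group, cis to the carbonyl group, to the oxygen of an enone or enal, giving a dienol.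

From these structures one would expect H7 to travel within a closed ring and the double bonds to shift along with it. The forecaster reasoned that the ketone should pay for losing its carbonyl double bond, and that the conjugated chain of the enol should win back only part of that. The forecaster concluded that the product should lie above the reactant in energy. A product of that kind should pull the transition state toward its own side, so the forecaster expected a late transition state. The forecaster expected H7-C7 to loosen as H7-O4 tightened, with neither bond ahead of the other. The same closed ring should carry the reaction through a single smooth stage. The forecaster reasoned that the cost of the enol should add to the barrier of the shift.

From here on, what follows is electronic energy at B3LYP-D3(BJ)/def2-SVP in the gas phase, with each barrier counted from the minimum at the reactant end of the path, wherever nothing else is named. The charges are IAO charges and the bond orders are of Wiberg's kind, in the IAO basis. Watch H7 on its way from C7 to O4: at 7% of the stretch of the path in which the bonds change, the electronic energy at B3LYP-D3(BJ)/def2-SVP in the gas phase is 11.4 kcal/mol above the minimum at the reactant end of the path, with H7-O4 at 1.78 Å (bond order 0.06), H7-C7 at 1.10 Å (0.87).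

Where on the way does the transition state lie? The transition state comes at 42% of the stretch of the path in which the bonds change. How do H7-C7 and H7-O4 stand at that point? H7-C7 and H7-O4 are about equally far along at the transition state. H7-C7 has made half of its change by 40% of the stretch of the path in which the bonds change, and H7-O4 has made half of its change by 42% of that stretch. On the sequence of the two bonds, the blind forecast that the two bonds would change together along the path is left without a verdict here. The blind forecast that the transition state would be late does not hold: the two forming and breaking bonds have made 52% of their change in bond order at the transition state, on average: by that measure (under 40% early, over 60% late) it is central; where it lies on the way, in per cent of the stretch, is another measure.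

The climb to the transition state comes out as a barrier of 31.0 kcal/mol at ωB97M-V/def2-TZVP//B3LYP-D3(BJ)/def2-SVP in the gas phase, in electronic energy, above the minimum at the reactant end of the path. Beside that figure stands a barrier of 27.7 kcal/mol at B3LYP-D3(BJ)/def2-SVP in the gas phase, in electronic energy, above the minimum at the reactant end of the path. The blind forecast of 38.0 kcal/mol for the barrier in electronic energy above the minimum at the reactant end of the path at B3LYP-D3(BJ)/def2-SVP in the gas phase proved 10.3 kcal/mol too high.

Beyond the transition state, check H7 once more: at 98% of the stretch of the path in which the bonds change, the electronic energy at B3LYP-D3(BJ)/def2-SVP in the gas phase is 12.7 kcal/mol above the minimum at the reactant end of the path, with H7-O4 at 0.98 Å (bond order 0.78), H7-C7 at 1.91 Å (0.06). From the point at 98% of that stretch the energy has 4.4 kcal/mol yet to fall to the minimum at the product end of the path. The step carries an 8.3 kcal/mol reaction energy at B3LYP-D3(BJ)/def2-SVP in the gas phase, in electronic energy, between the minima at the two ends of the path. The blind forecast that the path would run in one stage holds: along the path the bonds change in one stage.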